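In the ketene `O=[C:5]=[CH:1]Br`, C1 carries a bromine atom and a hydrogen and is doubly bonded to C5, while C5 has, besides C1, a single neighbour: a doubly bonded oxygen. In the aldehyde `CN(C)c1ccc([CH:8]=[O:2])cc1`, the carbonyl carbon C8 carries a hydrogen and a benzene ring, and O2 is bonded to C8 alone. A dimethylamino group stands on that ring, on the carbon para to the one that bears C8. The reaction as drawn is `O=[C:5]=[CH:1]Br.CN(C)c1ccc([CH:8]=[O:2])cc1>>CN(C)c1ccc([C@@H:8]2[C@H:1](Br)[C:5](=O)[O:2]2)cc1`. As drawn, from left to right, this step is a [2+2] cycloaddition of a ketene with a carbonyl compound to a beta-lactone. Each partner brings one double bond to the change. The new bond C1-C8 joins the bromine-bearing carbon of the ketene to the carbonyl carbon of the aldehyde. The new bond C5-O2 joins the carbonyl carbon of the ketene to the aldehyde oxygen. The ketene's C1-C5 drops to a single bond, and the aldehyde's C8-O2 drops to a single bond. The oxygen on C5 stays doubly bonded to it, and the dimethylamino group and the benzene ring stay as they are. The product holds a new four-membered ring of three carbons and one oxygen. In that ring, C1 bears the bromine and a hydrogen, C8 bears the aryl group and a hydrogen, and C5 bears the doubly bonded oxygen and is joined to O2. The drawn product specifies a configuration at both C1 and C8. Both barriers are electronic energies in the gas phase, counted from the separated molecules, on geometries from B3LYP-D3(BJ)/def2-SVP. From M06-2X/def2-TZVP to ωB97M-V/def2-TZVP this step's barrier goes from 17.4 kcal/mol to 18.1 kcal/mol: by +0.7 kcal/mol. For that change the class's median is -0.9 kcal/mol over 357 steps computed alike; eight of ten lie between -1.3 kcal/mol and 0.0 kcal/mol; this step lies over the upper end of that span. The barrier at M06-2X/def2-TZVP with the class's median added came within 0.9 kcal/mol of the barrier at ωB97M-V/def2-TZVP in eight of ten or more of these steps: allow for as much on a next step of the class. On this step itself 17.4 kcal/mol with the median added gives 16.5 kcal/mol, 1.6 kcal/mol from the 18.1 kcal/mol at ωB97M-V/def2-TZVP: outside that allowance.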